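`c1coc([C:3]2=[CH:6][C@@H:8]([SiH3:4])[CH:7]=[CH:1]2)n1`

What sits on the atoms that react? Si4 is a silyl group, a silicon with three hydrogens, and it is bonded to C8, the one saturated carbon of a five-membered ring. C8 also carries a hydrogen and has two ring neighbours, C6 and C7. C6 is double-bonded to C3, C7 is double-bonded to C1, and C1 and C3 are joined by a single bond. C3, next to C6, bears the only other substituent, an oxazolyl group.

The step as drawn is `c1coc([C:3]2=[CH:6][C@@H:8]([SiH3:4])[CH:7]=[CH:1]2)n1>>c1coc([C:3]2=[CH:1][C@H:7]([SiH3:4])[CH:8]=[CH:6]2)n1`.

The step drawn here, read from left to right, is a [1,5]-sigmatropic shift of a silyl group around a cyclopentadiene ring.

What must change can be read from the labels. Si4-C8 breaks and Si4-C7 forms, so the silicon ends up on the ring neighbour of its old carbon. C8-C6 rises to a double bond and C1-C3 rises to a double bond. C7-C1 drops to a single bond and C3-C6 drops to a single bond. The oxazolyl group stays on C3 on both sides of the arrow.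

What would one expect from these structures alone, before any figure is allowed in? The forecaster reasoned that a large, polarisable silicon could bridge two carbons at once through a long, soft bond. The forecaster pictured a transition state with the silicon over the edge between C7 and C8, partly bonded to both carbons. The forecaster concluded that neither silicon bond had a reason to run ahead, and it expected the breaking and the making to advance in step. The path should then run in a single stage through one transition state. The forecaster argued that the oxazolyl group on C3 left the two ends electronically near mirror images, and it expected a central transition state. The forecaster judged the height of the barrier from the type of shift and from a silyl group with only hydrogens on silicon.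

What has to be known before any figure can be weighed? The terms of the account come first. What follows is electronic energy at B3LYP-D3(BJ)/def2-SVP in the gas phase wherever nothing else is named, with each barrier counted from the minimum at the reactant end of the path. Bond orders are Wiberg bond orders in the IAO basis.

Where do the two contacts of the silicon stand near the reactant end of the stretch?

2% into the stretch of the path in which the bonds change, the electronic energy at B3LYP-D3(BJ)/def2-SVP in the gas phase stands at 2.5 kcal/mol above the minimum at the reactant end of the path; Si4-C7 is 2.58 Å long (bond order 0.07), Si4-C8 is 1.94 Å long (0.77).

What has to be known next is the place of the summit. Where along the stretch does it lie?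

The transition state comes at 51% of the stretch of the path in which the bonds change.

A location alone says little about the molecule, so what do the contacts from silicon to C7 and C8 look like at that spot?

51% into the stretch of the path in which the bonds change, the electronic energy at B3LYP-D3(BJ)/def2-SVP in the gas phase stands at 14.4 kcal/mol above the minimum at the reactant end of the path; Si4-C7 is 2.16 Å long (bond order 0.43), Si4-C8 is 2.17 Å long (0.42).

As to the place of the saddle, the blind forecast that the transition state would be central holds: judged by how far the bond changes have come, the transition state is central.

How high is that saddle? The height deserves a look from two sides. The climb comes out as a barrier in electronic energy above the minimum at the reactant end of the path at B3LYP-D3(BJ)/def2-SVP in the gas phase that comes to 14.4 kcal/mol. Beside it stands a barrier in electronic energy above the minimum at the reactant end of the path at ωB97M-V/def2-TZVP//B3LYP-D3(BJ)/def2-SVP in the gas phase that comes to 12.8 kcal/mol. The figure itself can now be tested: the blind forecast of 15.0 kcal/mol for the barrier in electronic energy above the minimum at the reactant end of the path at B3LYP-D3(BJ)/def2-SVP in the gas phase came out 0.6 kcal/mol too high, which counts as a hit.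

What of the sequence of the two silicon bonds, the point that needs the closest look?

Si4-C7 is half changed at 50% of the stretch of the path in which the bonds change. Si4-C8 is half changed at 50% of that stretch.

The blind forecast that the two bonds would change together along the path is left without a verdict here.

And how many stages does the path have?

The forecast that the path would run in one stage holds: the path has a single stage.

One point remains to inspect, near the far end of the stretch. What has become of the two contacts of the silicon there?

99% into the stretch of the path in which the bonds change, the electronic energy at B3LYP-D3(BJ)/def2-SVP in the gas phase stands at 2.9 kcal/mol above the minimum at the reactant end of the path; Si4-C7 is 1.94 Å long (bond order 0.76), Si4-C8 is 2.58 Å long (0.07).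

At 99% of that stretch the path is not yet at its end: the energy there lies 2.4 kcal/mol above the minimum at the product end of the path. The calculation gives a reaction energy in electronic energy between the minima at the two ends of the path at B3LYP-D3(BJ)/def2-SVP in the gas phase that comes to 0.5 kcal/mol.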